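`C(N/C(N[CH2:8]CC(=O)O)=N\[H])(=O)OCC.c1cc2c(C(=O)[N:4](C2=O)[O:5])cc1`

How high is the barrier for this step, and how long are the two changing bonds to H8 in the transition state: `C(N/C(N[CH2:8]CC(=O)O)=N\[H])(=O)OCC.c1cc2c(C(=O)[N:4](C2=O)[O:5])cc1>>N(/[H])=C(\N[CH:8]CC(O)=O)NC(=O)OCC.c1ccc2c(c1)C([N:4]([OH:5])C2=O)=O`?

The forecaster reasoned that the nitrogen next to C8 would donate its lone pair into the developing radical centre and weaken C8-H8. The forecaster had the drawings, the bonds that change, the method and what was asked, but no number. Stay with that reasoning for a moment. The forecaster expected this help to be tempered because the lone pair should be partly delocalised into the guanidine unit. It reasoned that the electron-withdrawing carbamate group on that unit should temper the help further. The forecaster judged the polar match only moderate because the carboxylic acid arm should make the site less attractive to an electrophilic oxyl radical.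

Then came the other partner. The forecaster reasoned that the new oxygen-hydrogen bond should be relatively weak because the oxyl radical should be stabilised. It expected the bond made to be somewhat weaker than the bond broken and the step to be mildly uphill in free energy. The forecaster expected the loss of zero-point energy to lower the barrier and the tightening of the transition state to raise it, with a small net correction upward.

For the geometry, the forecaster reasoned that a slightly uphill step should have a somewhat late transition state, with H8 slightly past the midpoint. It pictured C8-H8 as stretched there. The forecaster expected H8-O5 to be the shorter of the two because oxygen is the smaller atom and the transfer should be advanced.

Now let us look at the structures themselves. In the substrate, C8 carries H8 and bears the arm with the carboxylic acid. In the phthalimide oxyl, O5 sits on the ring nitrogen N4, and in the drawn products the former H8 sits on O5.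

In kind, the step is a hydrogen atom transfer to the phthalimide N-oxyl radical.

Numbers mean gas-phase free energy (1 atm, 298 K, Grimme's treatment of low modes), measured from the complex of the two partners.

The source of both geometries and energies is a neural network potential named OrbMol v2. The potential was fitted to ωB97M-V with def2-TZVPD. Electronic energies were corrected by a small network taught on like steps at the potential's target DFT level.

So, to your first question: for the step as drawn, the calculation arrives at an activation barrier of 17.2 kcal/mol. The blind guess of 15.0 kcal/mol for the barrier lies 2.2 kcal/mol under the calculated value. Beside it stands a 7.9 kcal/mol reaction energy from the first minimum to the last, with the products still together as one complex. The start is one located arrangement of the partners, in one conformer, which need not be the lowest.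

Now to your second question, and a look at the oxyl group beforehand. The reactant has N4-O5 measuring 1.25 Å at the reactant end, the transition state has an N4-O5 separation of 1.32 Å at the saddle point, and the product has N4-O5 at 1.36 Å at the product end.

Next, take the bond to carbon. The reactant has C8-H8 at 1.09 Å at the start of the path, and the optimised transition state has C8-H8 measuring 1.30 Å at the transition state. The forecast of 1.30 Å for C8-H8 is exactly the calculated value.

Last comes the oxygen side. The product has an H8-O5 distance of 0.98 Å at the end of the path, and the transition state shows H8-O5 at 1.25 Å at the saddle. The forecast of 1.20 Å for H8-O5 is 0.05 Å shorter than the calculated value. The thermal terms come from the uncorrected potential.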